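Read as drawn, `C[C:5]#[N+:7][CH-:6][C:4](C(F)(F)F)=[CH2:8]>>C[C:5]1=[N:7][CH:6]=[C:4](C(F)(F)F)[CH2:8]1` has a methyl group on C5, a trifluoromethyl group on C4 and two hydrogens on the methylene end C8, which is bonded to C4. As drawn, from left to right, this step is a 1,5-electrocyclisation of a C-vinyl nitrile ylide. The left-hand side is one open-chain molecule, neutral overall, with two formal charges on neighbouring atoms: plus on N7 and minus on C6. In this molecule C5 and N7 share a triple bond, and C4 and C8 share a double bond. On the right-hand side stands one molecule with no formal charge, a ring of five atoms, four of them carbon and one nitrogen. The one new bond is C5-C8, which closes the ring. No bond between labelled atoms is gone. In the same step C4-C8 drops to a single bond and C6-C4 rises to a double bond. C5-N7, triple on the left, is drawn double on the right. A single level serves throughout, B3LYP-D3(BJ)/def2-SVP in the gas phase, for geometries and harmonic frequencies too; both reaction energies are taken between the reactant and the product, each at its lowest located minimum, the reactant side's energy being taken off the product side's; throughout this class one molecule becomes another; each species counts as an ideal gas at 1 atm, 298.15 K. For this step the calculation gives a reaction energy of -42.5 kcal/mol in electronic energy and of -39.3 kcal/mol in free energy: its correction is +3.2 kcal/mol. The number of molecules stays the same, so translation and nearly all rotation carry over: the entropy term alone comes to +2.0 kcal/mol; zero-point energy and thermal enthalpy make up the other +1.2 kcal/mol of the correction. Across all classes, over 14,077 computed steps in which one molecule becomes another (none larger than 26 non-hydrogen atoms), the corrections centre on a median of 0.0 kcal/mol, with four in five between -1.7 kcal/mol and +2.8 kcal/mol; without a class to go by, the estimate is the electronic reaction energy itself, give or take 2.8 kcal/mol. +3.4 kcal/mol is the median correction of 99 counted steps of this one class; four in five of them lie from +2.6 kcal/mol to +4.0 kcal/mol; this step lies inside that range. To estimate the reaction energy in free energy of a further step of this class, add 3.4 kcal/mol to its electronic reaction energy and allow 0.8 kcal/mol, that range's farthest reach from its median; what the margin covers is the correction's spread, not the error of a reaction energy. This step by the coarser rule: -42.5 kcal/mol unchanged, against -39.3 kcal/mol from the calculation, a gap of 3.2 kcal/mol, outside that rule's margin of 2.8 kcal/mol. Worked with the class's median, -42.5 kcal/mol plus 3.4 kcal/mol comes to -39.1 kcal/mol, 0.2 kcal/mol from the computed -39.3 kcal/mol, inside the class's margin of 0.8 kcal/mol; here the class's rule comes nearer. B3LYP-D3(BJ)/def2-SVP puts this step's electronic reaction energy too high: on the same geometries ωB97M-V/def2-TZVP gives -52.3 kcal/mol.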